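Bonds to make and break in `CCC(=O)c1ccc([N:8]2[CH2:1][C:6]2(C#N)C#N)cc1>>CCC(=O)c1ccc([N+:8](=[CH2:1])[C-:6](C#N)C#N)cc1`: C6-C1 breaks and N8-C1 rises to a double bond. No two atoms that start apart get joined, and nothing enters from outside: one molecule goes in, one comes out. The reactant is built around a three-membered ring of one nitrogen and two carbons. Going through the labels: N8 is the ring nitrogen, C1 is the ring methylene carbon, with two hydrogens and no other group, and C6 is the remaining ring carbon. C6 carries two cyano groups, both on that one atom, and has no hydrogen. N8 carries a benzene ring, attached directly through one of its carbons. Para to N8 on that benzene ring sits a propanoyl group, a ketone carbonyl joined to the benzene ring on one side and to an ethyl group on the other. The three-membered ring is gone in the product, which is an open chain. What is new at the reacting atoms: C1 is now a terminal methylene end, N8 bears a formal plus charge, and C6 bears a formal minus charge.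

This reaction's class has a card (a summary in numbers, counted over reactions of one class), which rests on 49 reactions of our own computing; each is, as drawn, a ring opening of an aziridine to an azomethine ylide; without exception they start from an aziridine-2,2-dicarbonitrile with an aryl or hetaryl group on nitrogen. A barrier counts from the minimum at the reactant end of the path; all energies are electronic, at ωB97M-V/def2-TZVP//B3LYP-D3(BJ)/def2-SVP in the gas phase. On the card the middle eight tenths of the barriers run from 32.1 kcal/mol to 33.5 kcal/mol, around a median of 32.6 kcal/mol. Tried on its own members, each left out in turn, the median of the others misses the calculated barrier by 0.6 kcal/mol on the mean; 98% of these estimates lie within two kcal/mol. The card's estimate for this reaction, made without it, comes to 32.6 kcal/mol. The barrier that the calculation finds for this reaction is 32.8 kcal/mol. The range of eight in ten of the card's barriers has this one inside it. At 0.2 kcal/mol too low, the estimate's miss is smaller than the card's mean error of 0.6 kcal/mol. At the saddle point, C6-C1: between 2.00 Å and 2.02 Å in eight of ten of the card's reactions, 2.01 Å by the card's estimate, 2.02 Å in the calculation.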